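What are the molecules on the two sides of this step, and which bonds are new and which are gone? As drawn in `[cH:3]1[cH:7][n:5][n:1][cH:9][n:11]1.CCOC(=O)/[CH:2]=[CH:4]/C>>CCOC(=O)[C@@H:2]1[C@H:9]2[N:1]=[N:5][C@H:7]([CH:3]=[N:11]2)[C@H:4]1C`, the ethyl ester group sits on C2 and the methyl group on C4, the two trans across the double bond C4-C2, and C2 and C4 each carry one hydrogen; C7 and C9, the ring carbons of the other molecule that take up the new bonds, each carry one hydrogen as their only substituent.

The step drawn here, read from left to right, is a Diels-Alder reaction of an azine with an alkene or allene.

On the left stand two molecules: a triazine, a six-membered ring of three nitrogens (N1, N5 and N11) and three carbons (C3, C7 and C9), and the alkene ethyl crotonate. On the right stands one bicyclic molecule. Two bonds form: C7-C4 and C9-C2. No bond is gone on the product side: every pair of atoms bonded on the left is still bonded on the right. C4-C2 drops to a single bond. N5-N1 rises to a double bond, and C3-N11 rises to a double bond. C7-N5, N1-C9, C3-C7 and C9-N11 each drop to a single bond. Three bridges of two atoms each now link C7 and C9: N5-N1, C3-N11 and C4-C2. C2, C4, C7 and C9 are stereocentres in the product as drawn.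

The geometries, the harmonic frequencies and the energies all come from one level, B3LYP-D3(BJ)/def2-SVP in the gas phase; each reaction energy is the difference between the separate, relaxed molecules of the two sides: what the product side has, less what the reactant side has; in this class two molecules become one. A correction of +4.1 kcal/mol leads from this step's reaction energy of -13.1 kcal/mol in electronic energy to -9.0 kcal/mol with zero-point energy. The correction is a change in zero-point energy, the energy that every vibration keeps even at absolute zero: where two molecules join, part of their translation and rotation turns into new vibrations, which add to the product side's zero-point energy. Whatever the class, over 22,029 computed steps in which two molecules become one, the largest with 28 non-hydrogen atoms, the median correction is +4.5 kcal/mol, four in five from +3.4 kcal/mol to +5.6 kcal/mol; without a class to go by, the estimate is the electronic reaction energy plus 4.5 kcal/mol, give or take 1.1 kcal/mol. That count is mostly of cycloadditions, though, and a whole class of any kind can lie outside its margin. The 586 steps counted for this class have their median correction at +4.1 kcal/mol, and four in five of the corrections lie between +3.6 kcal/mol and +4.6 kcal/mol; this step's own correction lies inside that range. The finer rule puts the reaction energy with zero-point energy of a further step of the class at its electronic reaction energy plus 4.1 kcal/mol, margin 0.5 kcal/mol (how far that range reaches from its median); a margin here is on the correction alone, not on the reaction energy's own accuracy. This step by the coarser rule: -8.6 kcal/mol, against -9.0 kcal/mol from the calculation, a gap of 0.4 kcal/mol, inside that rule's margin of 1.1 kcal/mol. The class's rule on this step: -13.1 kcal/mol plus 4.1 kcal/mol gives -9.0 kcal/mol, which is the computed value to the tenth; the nearer estimate is the class's.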